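Notes to self on the hydrogen shift in `Nc1cn[cH:3][n:7]c1`. Start with what the drawing shows. The reactant is a six-membered ring with two ring nitrogens. C3 sits between them, bonded to both, and carries H3. N7 is one of those two nitrogens and has no hydrogen in the reactant. The amino group hangs on the ring carbon opposite C3, so it is not attached to any reacting atom. With labels the step is `Nc1cn[cH:3][n:7]c1>>NC1=C[NH:7][C-:3]=[N+]=C1`. Two bonds change: C3-H3 breaks and N7-H3 forms. C3 and N7 are direct neighbours, so the reacting atoms C3, N7 and H3 make a ring of three atoms at the transition state. The product `NC1=C[NH:7][C-:3]=[N+]=C1` is drawn with a formal negative charge on C3, which now has no hydrogen, and a formal positive charge on the other ring nitrogen.

What would one guess from the structures alone? The forecaster reasoned that a hydrogen crossing over a single ring bond in a tight triangle should pay an intrinsic penalty. It reasoned that the product should lie high above the reactant, and that this cost should come on top of the penalty to give the barrier. The forecaster argued that such a costly step should have a transition state that looks like the product, so it expected a late one. It thought that the bond from carbon to hydrogen would stretch before the hydrogen came within bonding reach of nitrogen, so it guessed that this bond would be the earlier change. The forecaster pictured a single motion through one transition state, and it expected no hidden second stage.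

Now walk the path from the reactant end. Conventions for everything below: energies are given in electronic energy at B3LYP-D3(BJ)/def2-SVP in the gas phase, unless something else is named, and a barrier is counted from the minimum at the reactant end of the path. Also, the bond orders are of Wiberg's kind, in the IAO basis and the charges are IAO charges.

The thing to look at near the start of the stretch is where H3 stands between its old partner C3 and its new partner N7. In the calculation, 7% into the stretch of the path in which the bonds change, the electronic energy at B3LYP-D3(BJ)/def2-SVP in the gas phase stands at 62.5 kcal/mol above the minimum at the reactant end of the path; N7-H3 is 1.50 Å long (bond order 0.06), C3-H3 is 1.18 Å long (0.85).

Next question: where on the stretch does the top come? The calculation says that the transition state comes at 53% of the stretch of the path in which the bonds change. On the position: the blind forecast that the transition state would be late does not hold: judged by how far the bond changes have come, the transition state is central.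

How high is the top? The calculation gives a barrier of 93.3 kcal/mol in electronic energy above the minimum at the reactant end of the path at B3LYP-D3(BJ)/def2-SVP in the gas phase. A single point on the same geometry gives a barrier of 93.0 kcal/mol in electronic energy above the minimum at the reactant end of the path at ωB97M-V/def2-TZVP//B3LYP-D3(BJ)/def2-SVP in the gas phase. On the height: the blind forecast of 68.0 kcal/mol for the barrier in electronic energy above the minimum at the reactant end of the path at B3LYP-D3(BJ)/def2-SVP in the gas phase came out 25.3 kcal/mol too low.

Then the two bonds against each other. The calculation has it that C3-H3 reaches half of its change at 47% of the stretch of the path in which the bonds change, and that N7-H3 reaches half of its change at 51% of that stretch. On the sequence: the blind forecast that C3-H3 would change before N7-H3 along the path stays open: the calculation does not settle it. On the number of stages: the forecast that the path would run in one stage holds: along the path the bonds change in one stage.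

Finally the product end of the stretch, where the thing to check is what remains between C3 and H3 and how the former H3 sits on N7. In the calculation, 99% into the stretch of the path in which the bonds change, the electronic energy at B3LYP-D3(BJ)/def2-SVP in the gas phase stands at 71.8 kcal/mol above the minimum at the reactant end of the path; N7-H3 is 1.03 Å long (bond order 0.82), C3-H3 is 1.69 Å long (0.04).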